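`COC(=O)c1ccc([C:9]2=[CH:7][C@@H:3]3O[C@H:1]2[CH:2]=[CH:4]3)cc1`

A para-substituted aryl group, with a methyl ester group opposite its point of attachment, sits on C9 of the bicyclic reactant in `COC(=O)c1ccc([C:9]2=[CH:7][C@@H:3]3O[C@H:1]2[CH:2]=[CH:4]3)cc1>>COC(=O)c1ccc([C:9]#[CH:7])cc1.o1[cH:3][cH:4][cH:2][cH:1]1`. As drawn, from left to right, this step is a retro-Diels-Alder loss of an alkyne from a 7-oxanorbornadiene to a furan. C9 is the only reacting carbon with a substituent other than hydrogen: C1, C2, C3, C4 and C7 each bear one hydrogen atom. The carbon skeleton of the reactant contains a six-membered ring, and one oxygen atom bridges it. That oxygen is bonded to the two bridgeheads, C1 and C3, and two five-membered rings share it. Two further links join the bridgeheads, each of two carbons with a double bond between them. One is C2 and C4, with C2 on C1 and C4 on C3. The other is C9 and C7, with the aryl-bearing C9 on C1 and C7 on C3. Both bridgeheads are drawn as stereocentres. As drawn, two carbon-carbon bonds break: C1-C9 joins one bridgehead to the aryl-bearing carbon, and C3-C7 joins the other bridgehead to the carbon bearing hydrogen. No new bond forms between separate atoms. C9-C7 rises to a triple bond, which gives a terminal alkyne with the aryl group on C9 and a hydrogen on C7. In the other fragment, C3-C4 and C2-C1 each rise to a double bond, and C4-C2 drops to a single bond. The result is the five-membered ring of furan, where the oxygen keeps its two bonds to C1 and C3 and neither of these carbons remains a stereocentre. The ester group and the benzene ring stay as drawn. In this class one molecule passes through the saddle point; level, geometries and harmonic frequencies: B3LYP-D3(BJ)/def2-SVP, gas phase; both barriers count from the reactant at its lowest located minimum. Vibrations keep half a quantum each even at absolute zero: the zero-point energy; its change on the way to the saddle point goes into the barrier. 34.6 kcal/mol in electronic energy, 31.7 kcal/mol with zero-point energy: a correction of -2.9 kcal/mol. Over 196 counted reactions of the class: a median of -2.9 kcal/mol, -3.4 kcal/mol to -2.3 kcal/mol for four in five. Among these reactions a correction of -2.9 kcal/mol brought the electronic barrier to the one with zero-point energy, within a margin of 0.6 kcal/mol, in at least four cases in five. 34.6 kcal/mol less 2.9 kcal/mol leaves 31.7 kcal/mol; computed: 31.7 kcal/mol; the gap, 0.0 kcal/mol, lies inside the margin. This step's electronic barrier is better taken from ωB97M-V/def2-TZVP, which on the same geometries gives 41.9 kcal/mol.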